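A: How high is the barrier for the turn in this molecule?

B: We begin with the drawing: `COc1ccc(S(=O)(=O)[NH:7][c:8]2ccc[n:4][c:3]2-[c:5]2[cH:9]ccc[c:10]2[OH:6])cc1`.

A: What do you read there?

B: A pyridine ring and a phenol ring are joined by C3-C5. N4 and C8 are both bonded to C3 in the pyridine ring, and C9 and C10 are both bonded to C5 in the phenol ring. A sulfonamide links the pyridine ring to a benzene ring that carries a methoxy group at its far end. H7 sits on the sulfonamide nitrogen, H9 on the phenol ring, and H6 on O6.

A: And where do the numbers come from?

B: OrbMol v2 (a neural network potential) supplied both geometries and energies.

A: What kind of step are we following?

B: The step is a rotation around the bond linking two aromatic rings, through the plane.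

A: What sits on either side of that bond?

B: Around C3-C5, C10 bears a hydroxy group, C9 bears a hydrogen, C8 bears a nitrogen substituent and N4 is bare.

A: The drawing leaves several matters open. Which atoms meet on the way through, how far do the rings turn, and what gives way?

B: In the flat form C8 lines up with C9, and N4 with C10. The angle between the two ring planes reads 3° in the transition state, against about 40° before the turn and about 45° after the turn. The dihedral angle C8-C3-C5-C10 is 178° at the saddle.

A: How near do the passing atoms come?

B: At the transition state, where C8 meets C9, H7···H9 is down to 1.87 Å. Where N4 passes C10, the nearest approach is N4···H6 at 1.63 Å.

A: Does the frame around the bond give way?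

B: The angle C8-C3-C5 reads 128° at the saddle point, against 124° before the turn and 123° after the turn. Before the turn C3-C5 is 1.48 Å, at the saddle point 1.49 Å, after the turn 1.49 Å.

A: Does anything else move along with the ring?

B: The group joined through C10-O6 turns as well.

A: How are the energies counted?

B: Barriers count from the first minimum, as gas-phase electronic energy.

A: And the figure I asked for at the start?

B: The turn costs a 6.8 kcal/mol barrier.

B: The path was traced from a single initial conformer.

A: What about the return and the end point?

B: The calculation gives 3.5 kcal/mol for the reverse step. Counted from the start, the final form is 3.3 kcal/mol higher.

A: What stands behind these figures?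

B: The potential aims to copy ωB97M-V with def2-TZVPD.

A: Which passage do they cover?

B: Only this passage was computed, not the one that brings C8 past C10.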